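Which bonds have to be made and broken in `O=[N+]([O-])c1ccc(-c2cc[c:4](-[c:8]3[n:6][o:1][c:3](=O)[o:9]3)cc2)cc1>>O=[C:3]=[O:1].O=[N+]([O-])c1ccc(-c2cc[c:4]([N:6]=[C:8]=[O:9])cc2)cc1`? C4-N6 forms, and C4-C8, N6-O1 and C3-O9 break. The reactant holds a five-membered ring of C8, N6, O1, C3 and O9, with the ring carbon C4 attached at C8. On the right-hand side C4 is bonded to N6, and C8 stands between N6 and O9. C3 leaves with O1 and its carbonyl oxygen as carbon dioxide. C8-O9 rises to a double bond, and O1-C3 rises to a double bond. The step drawn here, read from left to right, is a loss of carbon dioxide from a dioxazolone to an isocyanate (the Lossen type).

A careful reader now has three things to ask of this drawing. How high does the saddle point stand? How far apart in energy do the two sides lie? And what does each of those numbers become at another level? Before any number can be trusted, its origin has to be known. The saddle point and the minima on both sides were optimised at B3LYP-D3(BJ)/def2-SVP, and every other level here is a single point on those geometries. What follows is electronic energy at B3LYP-D3(BJ)/def2-SVP in the gas phase wherever nothing else is named, with each barrier counted from the reactant at its lowest located minimum.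

What, then, is the height of the saddle point? The calculation gives a barrier of 42.3 kcal/mol in electronic energy above the reactant at its lowest located minimum at B3LYP-D3(BJ)/def2-SVP in the gas phase. The drawn step as a whole carries a -41.6 kcal/mol reaction energy in electronic energy between the separate, relaxed molecules of the two sides at B3LYP-D3(BJ)/def2-SVP in the gas phase.

Is the barrier tied to that level? The question can be put to the same saddle point, one level at a time. A single point with the same basis set shows a barrier of 42.7 kcal/mol in electronic energy above the reactant at its lowest located minimum at B3LYP/def2-SVP//B3LYP-D3(BJ)/def2-SVP in the gas phase. For the two sides it yields a -45.1 kcal/mol reaction energy in electronic energy between the separate, relaxed molecules of the two sides at B3LYP/def2-SVP//B3LYP-D3(BJ)/def2-SVP in the gas phase. What is the shift against the level of the geometry? Going from B3LYP-D3(BJ)/def2-SVP to B3LYP/def2-SVP//B3LYP-D3(BJ)/def2-SVP, in electronic energy in the gas phase, moves the barrier, counted from the reactant at its lowest located minimum, by 0.3 kcal/mol, which counts as about the same.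

The next level carries a new functional and a new basis set, so both parts of the name have to be checked. Its single point shows a barrier of 47.0 kcal/mol in electronic energy above the reactant at its lowest located minimum at PBE0-D3(BJ)/def2-TZVP//B3LYP-D3(BJ)/def2-SVP in the gas phase. The two sides now stand at a -37.3 kcal/mol reaction energy in electronic energy between the separate, relaxed molecules of the two sides at PBE0-D3(BJ)/def2-TZVP//B3LYP-D3(BJ)/def2-SVP in the gas phase. And the shift? Going from B3LYP-D3(BJ)/def2-SVP to PBE0-D3(BJ)/def2-TZVP//B3LYP-D3(BJ)/def2-SVP, in electronic energy in the gas phase, raises the barrier, counted from the reactant at its lowest located minimum, by 4.7 kcal/mol.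

What happens if that basis set stays and the functional is exchanged? The answer for the saddle point is a barrier of 45.8 kcal/mol in electronic energy above the reactant at its lowest located minimum at ωB97X-D/def2-TZVP//B3LYP-D3(BJ)/def2-SVP in the gas phase. Between the two sides the calculation has a -42.9 kcal/mol reaction energy in electronic energy between the separate, relaxed molecules of the two sides at ωB97X-D/def2-TZVP//B3LYP-D3(BJ)/def2-SVP in the gas phase. The shift has to be read off as well: going from B3LYP-D3(BJ)/def2-SVP to ωB97X-D/def2-TZVP//B3LYP-D3(BJ)/def2-SVP, in electronic energy in the gas phase, raises the barrier, counted from the reactant at its lowest located minimum, by 3.5 kcal/mol.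

One level remains, and it exchanges both functional and basis set once more. What does it report for the same structures? Its single point shows a barrier of 52.8 kcal/mol in electronic energy above the reactant at its lowest located minimum at M06-2X/6-31G(d)//B3LYP-D3(BJ)/def2-SVP in the gas phase. For the two sides it yields a -32.8 kcal/mol reaction energy in electronic energy between the separate, relaxed molecules of the two sides at M06-2X/6-31G(d)//B3LYP-D3(BJ)/def2-SVP in the gas phase. The last question is the shift, and here it is plain: going from B3LYP-D3(BJ)/def2-SVP to M06-2X/6-31G(d)//B3LYP-D3(BJ)/def2-SVP, in electronic energy in the gas phase, raises the barrier, counted from the reactant at its lowest located minimum, by 10.5 kcal/mol.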